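Seeing `CC(N)C#CO` set beside `[H]/[O+]=[C-]/C=C(/C)N`, the forecaster thought at once of a hydrogen shift between neighbouring carbon atoms within one molecule. The labelled equation `C[CH:3]([C:5]#[C:4]O)[NH2:8]>>[H]/[O+]=[C-:4]/[CH:5]=[C:3](/C)[NH2:8]` shows what has to happen. H3 starts on C3, the saturated carbon that also carries a methyl group and the amino nitrogen N8. It ends on C5, the alkyne carbon bonded directly to C3. The far alkyne carbon, C4, carries the hydroxyl group. In the product as drawn, C4 bears a formal negative charge and the oxygen a formal positive charge.

The forecaster pictured the hydrogen bridging the two carbon atoms in a tight arrangement of three centres. It reasoned that a shift of this kind in a neutral, closed-shell molecule should be intrinsically difficult, since the bridging hydrogen could bond well to only one of the two carbon orbitals at a time. The amino group was expected to help somewhat by stabilising an electron deficiency that would develop at C3. The hydroxyl oxygen was expected to relieve part of the negative charge that would arrive on C4. The forecaster argued that a product drawn with separated charges should nevertheless lie well above the reactant in the absence of any surrounding medium. From that assumption the forecaster inferred that the saddle point would look like the product and would be late. The breaking bond was accordingly expected to be clearly stretched, and the forming bond was expected to be close to its final length. The barrier was expected to be very high.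

The geometry is the place to begin. In the optimised transition state, C3, C5 and H3 form a ring of three atoms, while the bond C3-N8 lies outside that ring. For the path as a whole, the path runs in one stage. The bond that gives up the hydrogen starts as C3-H3 measuring 1.11 Å at the reactant end of the path, and the saddle point has C3-H3 measuring 1.45 Å at the transition state. The forecast of 1.40 Å for C3-H3 came out 0.05 Å too short, which counts as a hit. The bond that receives the hydrogen appears at the saddle point as C5-H3 measuring 1.32 Å, and it ends as C5-H3 measuring 1.10 Å at the product end of the path. On this second distance, the blind forecast of 1.25 Å for C5-H3 at the transition state came out 0.07 Å too short, which counts as a hit.

Distances tell only part of how far the electrons have moved, and the bond orders take the question further. As a matter of definition, the charges are IAO charges and the bond orders are of Wiberg's kind, in the IAO basis, at B3LYP-D3(BJ)/def2-SVP. The migrating hydrogen is shared between C3-H3 with a bond order of 0.40 at the transition state and C5-H3 with a bond order of 0.43. The carbon skeleton responds in the same structure, with C4-C5 with a bond order of 2.04 and C3-C5 with a bond order of 1.16. Outside the ring, the analysis finds C3-N8 with a bond order of 1.20. Expressed as progress, C3-H3 has covered 56% of the way to its product bond order, and C5-H3 has covered 46% of the way to its product bond order. On average the two forming and breaking bonds stand at 51% of their change in bond order, and the changes go with a synchronicity of 0.90 at the transition state. Regarding the place of the saddle point along the path, the blind forecast that the transition state would be late does not hold: the transition state is central.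

The energies remain. By convention, barriers are counted from the minimum at the reactant end of the path; unless something else is named they are given in electronic energy, in the gas phase, at M06-2X/def2-TZVP//B3LYP-D3(BJ)/def2-SVP. The two minima that the path connects are separated by a reaction energy of -1.5 kcal/mol in electronic energy between the minima at the two ends of the path at M06-2X/def2-TZVP//B3LYP-D3(BJ)/def2-SVP in the gas phase. At this level the product lies slightly below the reactant, not well above it as the forecaster expected. The climb to the three-membered arrangement depends on the functional applied to the fixed geometries: on the geometries optimised at B3LYP-D3(BJ)/def2-SVP, the saddle point's and those of the minima on both sides, the barrier in electronic energy above the minimum at the reactant end of the path in the gas phase comes to 47.9 kcal/mol at B3LYP-D3(BJ)/def2-SVP, 52.0 kcal/mol at ωB97M-V/def2-TZVP and 54.4 kcal/mol at M06-2X/def2-TZVP. Against the last of these values, the blind forecast of 62.0 kcal/mol for the barrier in electronic energy above the minimum at the reactant end of the path at M06-2X/def2-TZVP//B3LYP-D3(BJ)/def2-SVP in the gas phase came out 7.6 kcal/mol too high.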